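`O=[C:4]=[CH:3]F.N#Cc1cccc([CH:8]=[O:2])c1`

Two new bonds form in this step, C3-C8 and C4-O2, and each joins an atom of one molecule to an atom of the other. In the same step C3-C4 drops to a single bond and C8-O2 drops to a single bond, and in the drawn structures no bond is cut outright. The whole change reads `O=[C:4]=[CH:3]F.N#Cc1cccc([CH:8]=[O:2])c1>>N#Cc1cccc([C@@H:8]2[C@@H:3](F)[C:4](=O)[O:2]2)c1`.

One molecule is fluoroketene, `O=[C:4]=[CH:3]F`. Its terminal oxygen is doubly bonded to C4, C4 is doubly bonded to C3, and C3 carries one fluorine and one hydrogen. C4 carries no substituent beyond these two double bonds.

The other molecule, `N#Cc1cccc([CH:8]=[O:2])c1`, is an aldehyde on a benzene ring. The aldehyde carbon is C8 and its oxygen is O2. C8 carries one hydrogen and the ring. The cyano group stands meta to the aldehyde group and is attached to neither reacting atom: one ring carbon lies between the carbon that bears C8 and the carbon that bears the cyano group.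

The product, `N#Cc1cccc([C@@H:8]2[C@@H:3](F)[C:4](=O)[O:2]2)c1`, holds a four-membered ring. Its ring atoms run C8, C3, C4, O2 and back to C8. The ring is a cyclic ester: C4 bears the terminal oxygen of the starting molecule as a carbonyl group and is bonded to the ring oxygen O2, which comes from the aldehyde. The fluorine stays on C3, now a ring carbon with one hydrogen, between C4 and C8. The benzene ring with its cyano group stays on C8, which also keeps its hydrogen and stands between C3 and O2. The fluorine and the benzene ring therefore sit on neighbouring ring atoms, and the cyano group remains meta on the benzene ring. The drawn product gives a defined configuration at both C3 and C8.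

This reaction's class has a card, which rests on 40 reactions of our own computing; each is, as drawn, a [2+2] cycloaddition of a ketene with a carbonyl compound to a beta-lactone, and has a path that joins its two ends; all of them pair a monosubstituted ketene with an aromatic aldehyde. Energies are electronic energies at ωB97M-V/def2-TZVP//B3LYP-D3(BJ)/def2-SVP in the gas phase; a barrier counts from the separated molecules. The card's barriers have a median of 19.0 kcal/mol; eight of ten lie between 12.4 kcal/mol and 24.0 kcal/mol. As an estimate for a member left out, the median of the others has a mean absolute error of 3.7 kcal/mol; for 30% of the members it lies within two kcal/mol. Made without this reaction, the estimate is 19.1 kcal/mol. The barrier from the calculation itself is 11.7 kcal/mol. This barrier lies under the lower end of the span in which eight of ten of the card's barriers lie. The estimate is 7.4 kcal/mol too high; this miss is larger than the card's mean error, 3.7 kcal/mol. At the saddle point, C3-C8: between 2.45 Å and 2.60 Å in eight of ten of the card's reactions, 2.54 Å by the card's estimate, 2.57 Å in the calculation; C4-O2: between 1.62 Å and 1.78 Å in eight of ten of the card's reactions, 1.70 Å by the card's estimate, 1.76 Å in the calculation. The saddle point is early, judged by how far the bond changes have come.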